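Both molecules on the board are four-membered rings with a carbonyl group: `C[C:4]1=[CH:3][C:5](=O)[C@H:6]1C1CC1` and `C[C:4]1=[CH:3][C:5](=O)[C@H:6]1c1ccco1`. Let us walk round the ring. C4 carries a methyl group, C3 carries a hydrogen, C5 is the carbonyl carbon, and C6 carries a hydrogen and the group that varies: cyclopropyl in one member, 2-furyl in the other. Everything else is identical.

Now we write out the step for one member: `C[C:4]1=[CH:3][C:5](=O)[C@H:6]1C1CC1>>C/[C:4]([CH:3]=[C:5]=O)=[CH:6]\C1CC1`. C5-C6 breaks and the ring opens. C5-C3 rises to a double bond, C4-C6 rises to a double bond, and C3-C4 drops to a single bond. The varied group stands directly on C6, an atom that loses one bond and gains double-bond character in another.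

What would a chemist foresee from this drawing alone? The forecaster pictured C6 turning somewhat electron-poor and partly radical-like at the transition state. A group on C6 that can donate electron density and conjugate with the forming double bond should steady that transition state. The 2-furyl group should do both strongly, through its ring oxygen and through a pi system able to align with the new double bond. The cyclopropyl group should also donate through its bent ring bonds, but the forecaster judged this weaker and free of extended conjugation. The forecaster concluded that the 2-furyl member would have the lower barrier, and it guessed a clear margin for the gap.

The level is ωB97M-V/def2-TZVP//B3LYP-D3(BJ)/def2-SVP in the gas phase and the energies are given in electronic energy, unless something else is named; a barrier is counted from the minimum at the reactant end of the path. The blind forecast that the 2-furyl member would have the lower barrier holds: the barrier in electronic energy above the minimum at the reactant end of the path at ωB97M-V/def2-TZVP//B3LYP-D3(BJ)/def2-SVP in the gas phase for the 2-furyl member, 24.1 kcal/mol, is lower than that for the cyclopropyl member, 27.9 kcal/mol. On the size of the gap, the blind forecast of 2.5 kcal/mol for the gap by which the 2-furyl member would lie below the other, both barriers taken in electronic energy above the minimum at the reactant end of the path at ωB97M-V/def2-TZVP//B3LYP-D3(BJ)/def2-SVP in the gas phase, came out 1.3 kcal/mol too small, which counts as a hit. Reading across the pair on the board, the barrier in electronic energy above the minimum at the reactant end of the path at ωB97M-V/def2-TZVP//B3LYP-D3(BJ)/def2-SVP in the gas phase of the cyclopropyl member lies 3.8 kcal/mol above that of the 2-furyl member.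

Let us turn to the two transition states. The bond to ask about is C5-C6, on the carbon that carries the varied group. By bond order is meant the Wiberg bond order in the IAO basis, at B3LYP-D3(BJ)/def2-SVP. The share of its change in bond order that C5-C6 has made at the transition state of the 2-furyl member, 57%, and that at the transition state of the cyclopropyl member, 56%, are about the same. And where does each saddle point sit along its path? The transition state is central in both members.

Next we go to the far end of the path, where both open chains lie. The reaction energy in electronic energy between the minima at the two ends of the path at ωB97M-V/def2-TZVP//B3LYP-D3(BJ)/def2-SVP in the gas phase for the cyclopropyl member, 2.0 kcal/mol, is higher than that for the 2-furyl member, 0.2 kcal/mol.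

Finally we step back to the method that built the geometries. There the cyclopropyl member shows a barrier for the cyclopropyl member of 24.4 kcal/mol in electronic energy above the minimum at the reactant end of the path at B3LYP-D3(BJ)/def2-SVP in the gas phase. The 2-furyl member comes to a barrier for the 2-furyl member of 19.1 kcal/mol in electronic energy above the minimum at the reactant end of the path at B3LYP-D3(BJ)/def2-SVP in the gas phase.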